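The question is which bonds change in the step `Clc1cccc(-[c:7]2[n:4][n:9][n:5](-c3ccccc3)[n:1]2)c1>>Clc1cccc([C:7]#[N+:1][N-:5]c2ccccc2)c1.[N:4]#[N:9]`, what stands at the reacting atoms, how high its barrier is, and what to allow for on a next step of its class.

C7-N4 and N5-N9 have to be broken, and C7-N1 and N9-N4 have to become triple bonds. The step drawn here, read from left to right, is a loss of dinitrogen from a 2,5-disubstituted tetrazole to a nitrile imine.

The reactant `Clc1cccc(-[c:7]2[n:4][n:9][n:5](-c3ccccc3)[n:1]2)c1` is built around a five-membered ring of one carbon and four nitrogens. Its ring atoms, in order, are C7, N4, N9, N5 and N1, and N1 is bonded back to C7. C7 is the one ring carbon, and its two ring neighbours are N4 and N1. Outside the ring, C7 bears a phenyl ring with a chlorine meta to the point of attachment. N5 has N9 and N1 as ring neighbours and bears an unsubstituted phenyl ring. N1, N4 and N9 carry no substituent, and the reactant is drawn with no formal charges.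

Breaking C7-N4 and N5-N9 opens the ring at two places and divides it into two fragments: N4 with N9, and the chain of C7, N1 and N5.

The products are dinitrogen `[N:4]#[N:9]`, whose two atoms are N4 and N9, joined by a triple bond, and the open chain `Clc1cccc([C:7]#[N+:1][N-:5]c2ccccc2)c1`. In that chain C7 bears the chlorophenyl ring and a triple bond to N1, N1 bears a formal positive charge, and N5 bears a formal negative charge and its phenyl ring.

Counted from the reactant at its lowest located minimum: electronic energies, gas phase, geometries from B3LYP-D3(BJ)/def2-SVP throughout. +8.8 kcal/mol: by so much this step's barrier moves from B3LYP-D3(BJ)/def2-SVP, 39.1 kcal/mol, to ωB97M-V/def2-TZVP, 47.9 kcal/mol. The 125 steps of its class computed alike show +7.9 kcal/mol in the median for that change, eight of ten between +6.8 kcal/mol and +9.0 kcal/mol: this step lies inside that span. The barrier at B3LYP-D3(BJ)/def2-SVP with the class's median added came within 1.1 kcal/mol of the barrier at ωB97M-V/def2-TZVP in eight of ten or more of these steps: allow for as much on a next step of the class. This step's own sum, 47.0 kcal/mol, misses its barrier at ωB97M-V/def2-TZVP by 0.9 kcal/mol: within the allowance.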